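`CO[C:5]1=[CH:1][CH:2]=[CH:6]C1.N#C/[CH:3]=[CH:4]\C#N`

Look first at what the drawing demands. Two bonds have to be made: C5-C3 forms, and C6-C4 forms. Nothing is broken outright. C5-C1 drops to a single bond, C2-C6 drops to a single bond, and C3-C4 drops to a single bond. C1-C2 rises to a double bond.

Where do these atoms sit? The diene `CO[C:5]1=[CH:1][CH:2]=[CH:6]C1` holds C5, C1, C2 and C6 in a five-membered ring, and a methylene group closes that ring between C5 and C6. The alkene `N#C/[CH:3]=[CH:4]\C#N` brings C3 and C4, each with one cyano group and one hydrogen. Notice that the two ends of the diene are unlike: C5 carries the methoxy group and no hydrogen, while C6 carries a hydrogen. Walk round the reacting atoms: C5, C1, C2, C6, C4, C3 and back to C5. That is a ring of six atoms at the transition state.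

So where is the fork? You will find it in the name of the path and in the arrangement of the product, as the list of bond changes is the same on both paths. The endo path runs `CO[C:5]1=[CH:1][CH:2]=[CH:6]C1.N#C/[CH:3]=[CH:4]\C#N>>CO[C@:5]12C[C@H:6]([CH:2]=[CH:1]1)[C@H:4](C#N)[C@@H:3]2C#N`. The exo path runs `CO[C:5]1=[CH:1][CH:2]=[CH:6]C1.N#C/[CH:3]=[CH:4]\C#N>>CO[C@:5]12C[C@H:6]([CH:2]=[CH:1]1)[C@@H:4](C#N)[C@H:3]2C#N`. Compare the two products, `CO[C@@]12C=C[C@@H](C1)[C@H](C#N)[C@@H]2C#N` and `CO[C@@]12C=C[C@@H](C1)[C@@H](C#N)[C@H]2C#N`: they have the same connections and differ only in their stereocentres.

That leaves you with three questions. How far has each new bond come at each transition state? How high is each barrier? And what goes with the barrier in this pair?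

Before you measure progress, here is the convention: bond orders are Wiberg bond orders in the IAO basis and charges are IAO charges, at B3LYP-D3(BJ)/def2-SVP.

Take the endo path to begin with. Its saddle point has 2.34 Å for C5-C3 and 2.06 Å for C6-C4 at the endo transition state. Does one of the two new bonds run ahead of the other? C6-C4 is further along than C5-C3 at the endo transition state.

Now go to the exo path, with the same atoms. Its saddle point has 2.45 Å for C5-C3 and 2.02 Å for C6-C4 at the exo transition state. Ask the same question of this pair of bonds. C6-C4 is further along than C5-C3 at the exo transition state.

Where do the saddle points stand on the road from the separated molecules to the product? The transition state is early in both paths. And what about the four carbons that carry the new bonds? The two paths are about the same in the charge on C5, the charge on C6, the charge on C3 and the charge on C4, all at the transition state.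

Now set the two saddle points side by side, one new bond at a time. Start at C5, the carbon with the methoxy group: C5-C3 at the endo transition state, 2.34 Å, is shorter than that bond at the exo transition state, 2.45 Å. Then, at C6, C6-C4 at the exo transition state, 2.02 Å, is shorter than that bond at the endo transition state, 2.06 Å.

Now for the heights. Both paths start from the same pair of molecules, and you need one convention for all the energies that come: the level is ωB97M-V/def2-TZVP//B3LYP-D3(BJ)/def2-SVP in the gas phase and the energies are given in electronic energy, unless something else is named; a barrier is counted from the separated molecules. How high are the two barriers? From the exo path to the endo path the barrier in electronic energy above the separated molecules at ωB97M-V/def2-TZVP//B3LYP-D3(BJ)/def2-SVP in the gas phase goes down by 1.7 kcal/mol, from 9.6 kcal/mol to 7.9 kcal/mol. For this pair, the endo path is favoured over the exo path, of the paths computed.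

One other pair of barriers belongs here: the barrier in electronic energy above the separated molecules at B3LYP-D3(BJ)/def2-SVP in the gas phase on the exo path, 4.5 kcal/mol, is higher than that on the endo path, 3.4 kcal/mol.

And what about the two products? The reaction energy in electronic energy between the separate, relaxed molecules of the two sides at ωB97M-V/def2-TZVP//B3LYP-D3(BJ)/def2-SVP in the gas phase on the exo path, -28.2 kcal/mol, is higher than that on the endo path, -29.3 kcal/mol.

Does the C5-C3 distance at the transition state go along with the barrier here?

In this pair the lower barrier in electronic energy above the separated molecules at ωB97M-V/def2-TZVP//B3LYP-D3(BJ)/def2-SVP in the gas phase goes with the shorter C5-C3 distance at the transition state.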